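`[H]/[N:3]=[CH:4]/[CH:6](C)[CH2:1][CH2:7]N`

N3-H7 has to be made, and H7-C7 and C6-C1 have to be broken, in this reaction: `[H]/[N:3]=[CH:4]/[CH:6](C)[CH2:1][CH2:7]N>>C/[CH:6]=[CH:4]\[NH2:3].N[CH:7]=[CH2:1]`. The steps classed with this one are steps that start from one molecule, taken from a public data set and computed anew; they share one pattern of bonds with it: a hydrogen-nitrogen bond forms, a carbon-carbon bond breaks, a carbon-hydrogen bond breaks, two carbon-carbon single bonds become double bonds and a carbon-nitrogen double bond becomes a single bond. In the steps of one class the same bonds change and the same ones share an atom; the members have at most 9 non-hydrogen atoms. The reactant is one open chain, with an imine at one end and a primary amine at the other. N3 carries one hydrogen and is double-bonded to C4, which carries one hydrogen and is joined to C6. C6 bears a methyl group and a hydrogen and is joined to the methylene carbon C1. C1 is joined to C7, which bears the amino group, H7 and one further hydrogen. H7 ends up on the imine nitrogen, and the chain parts at C6-C1 into two molecules. At the saddle point N3, C4, C6, C1, C7 and H7 form a ring of six atoms. In the first product N3-C4 has dropped to a single bond and C4-C6 has risen to a double bond: an enamine, with two hydrogens on N3, one on C4, and a methyl group and one hydrogen on C6. The drawing puts the methyl group and N3 on the same side of C4-C6. The second product is a smaller enamine, in which C7-C1 has risen to a double bond, with the amino group and one hydrogen on C7 and two hydrogens on C1. In this class one molecule passes through the saddle point; level, geometries and harmonic frequencies: B3LYP-D3(BJ)/def2-SVP, gas phase; both barriers count from the minimum at the reactant end of the path. The zero-point energy is the vibrational energy left at absolute zero; the saddle point's share less the starting point's is added to the electronic barrier. In electronic energy the barrier is 51.3 kcal/mol, with zero-point energy 47.2 kcal/mol: this step's correction comes to -4.1 kcal/mol. Over 33 counted steps of the class: a median correction of -4.7 kcal/mol, -5.4 kcal/mol to -3.7 kcal/mol for four in five; this step's correction lies inside that range. The rule to carry over: electronic barrier less 4.7 kcal/mol gives the barrier with zero-point energy, within 1.0 kcal/mol for at least four in five counted steps. Tried on this step: 51.3 kcal/mol with 4.7 kcal/mol taken off comes to 46.6 kcal/mol; the calculation gives 47.2 kcal/mol: 0.6 kcal/mol off, inside the margin.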